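Start with the two molecules as they are drawn, each still whole, and the ring they are meant to give: `C[C:2](C)=[S+:7][O-:9].C[C:8]#[C:5]c1ccccc1Cl>>C[C:2]1(C)[S:7][O:9][C:8](C)=[C:5]1c1ccccc1Cl`. In the left-hand molecule, C2 carries two methyl groups and a double bond to S7, S7 carries a formal plus charge, and O9, bonded to S7, carries a formal minus charge. The right-hand molecule is an alkyne: C8 and C5 are the two carbons of the triple bond, C8 with a methyl group on it and C5 with a benzene ring that has a chlorine on the position next to the attachment point.

The step drawn here, read from left to right, is a 1,3-dipolar cycloaddition of a sulfine (a thiocarbonyl oxide) to an alkyne.

Two bonds form, C2-C5 and O9-C8. The drawing pairs the carbon with the two methyl groups to the carbon with the aryl ring, and the oxygen to the carbon with the methyl group. C2, S7, O9, C8 and C5 then make a five-membered ring. C2-S7 drops to a single bond and C5-C8 drops to a double bond, which now lies inside the ring. S7 and O9 carry no formal charge on the right-hand side, the two methyl groups stay on C2, and the aryl ring stays on C5.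

Anyone wanting this ring needs the numbers on a common footing. The level is B3LYP-D3(BJ)/def2-SVP in the gas phase and the energies are given in electronic energy, unless something else is named; a barrier is counted from the complex of the two partners. The charges are IAO charges and the bond orders are of Wiberg's kind, in the IAO basis.

The atoms to watch are C2 and C5, and O9 and C8. In the calculation, 2% into the stretch of the path in which the bonds change, the electronic energy at B3LYP-D3(BJ)/def2-SVP in the gas phase stands at 12.9 kcal/mol above the complex of the two partners; C2-C5 is 2.78 Å long (bond order 0.04), O9-C8 is 2.43 Å long (0.07).

Where does the transition state lie? The transition state comes at 37% of the stretch of the path in which the bonds change. Judged by how far the bond changes have come, the transition state is early.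

What do C2-C5 and O9-C8 look like at that spot? 37% into the stretch of the path in which the bonds change, the electronic energy at B3LYP-D3(BJ)/def2-SVP in the gas phase stands at 23.3 kcal/mol above the complex of the two partners; C2-C5 is 2.39 Å long (bond order 0.27), O9-C8 is 1.98 Å long (0.38).

How high is the climb to it? The calculation gives a 23.3 kcal/mol barrier in electronic energy above the complex of the two partners at B3LYP-D3(BJ)/def2-SVP in the gas phase. Beside it stands a 30.3 kcal/mol barrier in electronic energy above the complex of the two partners at ωB97M-V/def2-TZVP//B3LYP-D3(BJ)/def2-SVP in the gas phase.

The path runs in one stage. Now back to C2 and C5, and O9 and C8, on the other side of the transition state. 73% into the stretch of the path in which the bonds change, the electronic energy at B3LYP-D3(BJ)/def2-SVP in the gas phase stands at 3.5 kcal/mol below the complex of the two partners; C2-C5 is 1.98 Å long (bond order 0.73), O9-C8 is 1.50 Å long (0.91).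

The point at 73% of that stretch is not the path's end: its energy stands 41.8 kcal/mol above the minimum at the product end of the path. The step has a reaction energy of -45.3 kcal/mol in electronic energy between the minima at the two ends of the path at B3LYP-D3(BJ)/def2-SVP in the gas phase. The def2-SVP basis is too small for the bonds of oxidised sulfur. B3LYP-D3(BJ)/def2-SVP puts this step's reaction energy too low: on the same geometries ωB97M-V/def2-TZVP gives -39.3 kcal/mol.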